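`N([CH:2]=[O:5])[NH:8][NH2:4]>>[H]/[N:4]=[N:8]/N[CH2:2][OH:5]`

As drawn, the reactant is a chain of three nitrogens whose inner end carries a formyl group; the product is a hydroxymethyl group on a nitrogen next to a nitrogen-nitrogen double bond. Two hydrogens change places: C2-H8 and O5-H4 form, N8-H8 and N4-H4 break. The reacting atoms form a ring of six atoms at the transition state.

Atom by atom, the IAO charge, at B3LYP-D3(BJ)/def2-SVP, in e at the reactant end of the path, then at the transition state, then at the product end: H8 0.24, 0.11, 0.13; N8 -0.22, -0.02, -0.04; N4 -0.46, -0.32, -0.38; H4 0.22, 0.26, 0.34; O5 -0.45, -0.52, -0.53; C2 0.31, 0.15, 0.06.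

C2 is the formyl carbon, bonded to the carbonyl oxygen O5 and to the amide nitrogen. In the computed charges, among the named atoms C2 has become more negative by 0.16 e on the way to the transition state, more than any other.

N8 is the middle nitrogen of the chain, placed between the amide nitrogen and the terminal amino nitrogen N4, and it carries H8 in the reactant. Here among the named atoms N8 has become more positive by 0.20 e on the way to the transition state, more than any other.

Bond by bond, the Wiberg order (IAO basis, at B3LYP-D3(BJ)/def2-SVP) at the reactant end of the path, the transition state, the product end: C2-H8 0.00, 0.53, 0.93; O5-H4 0.00, 0.16, 0.86; N8-H8 0.91, 0.32, 0.00; N4-H4 0.92, 0.73, 0.00; N8-N4 1.02, 1.39, 1.78; C2-O5 1.77, 1.40, 0.98.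

N8-H8 joins the middle nitrogen to the hydrogen that ends on the formyl carbon, and O5-H4 joins the carbonyl oxygen to the hydrogen that starts on the terminal nitrogen. By the computed orders, at the transition state N8-H8, which breaks, has gone through 65% of its change in bond order, the most among the bonds that form or break, and O5-H4, which forms, through 18%, the least.

A synchronicity of 1 would mean that the bonds that form or break (C2-H8, O5-H4, N8-H8 and N4-H4) have all gone through the same share of their change in bond order at the transition state; it is 0.66, and the bonds that only change their order are not counted in it.

Added up over the changing bonds that end at one atom, the Wiberg orders at the reactant end of the path, at the transition state and at the product end come to: C2 (C2-H8 and C2-O5): 1.77, 1.93, 1.91, at the transition state neither lowest nor highest by as much as 0.10; N8 (N8-H8 and N8-N4): 1.93, 1.71, 1.78, at the transition state neither lowest nor highest by as much as 0.10.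

For the double hydrogen transfer from the two nitrogens to the formyl group, the calculation gives a 72.8 kcal/mol barrier in electronic energy above the minimum at the reactant end of the path at ωB97M-V/def2-TZVP//B3LYP-D3(BJ)/def2-SVP in the gas phase.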